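On seeing the two structures, the forecaster thought of a dipole adding by its two ends across a carbon-carbon double bond. The drawn molecules are `C#[N+][CH2-]` and `N#CC1=CCCC1`. In the labelled form `[CH:9]#[N+:1][CH2-:2]`, a positively charged N1 stands between C9, drawn with a triple bond to it, and C2, a methylene carbon that carries the formal negative charge. In `N#C[C:4]1=[CH:8]CCC1`, C4 bears the cyano group and is joined by a double bond to C8, which carries one hydrogen; both carbons belong to a five-membered carbocycle. The product `N#C[C@@:4]12CCC[C@@H:8]1[CH:9]=[N:1][CH2:2]2` keeps that carbocycle and has a second five-membered ring fused to it. C9-C8 forms and C2-C4 forms in the same step.

The forecaster reasoned that the dipole would be electron-rich and that the cyano group would make the alkene electron-poor. It reasoned that the dipole's occupied orbital would donate into the alkene's empty orbital, and that such an addition should be fast. The forecaster argued that the ring substituents and the quaternary carbon being made at C4 would add something to the barrier, but it expected no great penalty. For the geometry, the forecaster pictured the empty orbital of the alkene with its larger lobe on C8, and it pictured a carbene-like lone pair on C9. The approach of C2 to the substituted C4 was thought to be the harder one. From both arguments the forecaster concluded that C9-C8 should be the shorter contact at the saddle point and that C2-C4 should still be long. A reactive dipole with a stabilising interaction should, in the forecaster's view, reach its saddle point while both new bonds are still long and the cyclopentene has hardly changed.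

The names used from here on need fixing: partner A is `[CH:9]#[N+:1][CH2-:2]`, which bears N1, C2 and C9, and partner B is `N#C[C:4]1=[CH:8]CCC1`, which bears C4 and C8. As to the course of the reaction, the path runs in one stage, and the saddle point carries a single imaginary frequency of 376i cm-1. The question of geometry begins with the contact to the unsubstituted alkene carbon. The optimised saddle point has C9-C8 at 2.28 Å at the transition state, against C9-C8 at 1.51 Å at the product end of the path. The blind forecast of 2.22 Å for C9-C8 at the transition state is 0.06 Å shorter than the calculated value and counts as a hit. The other contact runs to the carbon that bears the cyano group. Here the structure shows C2-C4 at 2.63 Å, and the finished ring has C2-C4 at 1.57 Å at the product end of the path. For this second distance, the blind forecast of 2.50 Å for C2-C4 at the transition state is 0.13 Å shorter than the calculated value and counts as a hit.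

Distances say how close the atoms are; how much bonding has developed is a matter of bond orders. Throughout, bond orders are Wiberg bond orders in the IAO basis and charges are IAO charges, at B3LYP-D3(BJ)/def2-SVP. The analysis assigns a C9-C8 bond order of 0.30 at the transition state and a C2-C4 bond order of 0.18. Two of the bonds inside the partners that give up bond order stand at a C8-C4 bond order of 1.52 and an N1-C2 bond order of 1.51. In the drawings, C9-N1 goes from triple to double and C8-C4 from double to single, while N1-C2 is single on both sides and its loss shows only in the computed order. Set against the product values, C9-C8 has covered 29% of the way to its product bond order, and C2-C4 has covered 18% of the way to its product bond order. On average the two forming bonds stand at 23% of their change in bond order. On where the saddle point lies along the path, the blind forecast that the transition state would be early holds: the saddle point is early. Electrons have also moved between the molecules: partner A has given up 0.17 e of charge at the transition state.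

What remains is the energy. By convention, barriers are counted from the separated molecules; unless something else is named they are given in electronic energy, in the gas phase, at ωB97M-V/def2-TZVP//B3LYP-D3(BJ)/def2-SVP. The climb can be split into the cost of bending each partner into its saddle-point shape and the return from letting the bent partners meet. The first cost is an electronic distortion energy of partner A of 8.9 kcal/mol at B3LYP-D3(BJ)/def2-SVP in the gas phase. The second is an electronic distortion energy of partner B of 5.1 kcal/mol at B3LYP-D3(BJ)/def2-SVP in the gas phase. Against these stands an electronic interaction energy of -13.4 kcal/mol between the two distorted partners at the transition state at B3LYP-D3(BJ)/def2-SVP in the gas phase. At the level of the geometry, the calculation finds a 0.7 kcal/mol barrier in electronic energy above the separated molecules at B3LYP-D3(BJ)/def2-SVP in the gas phase. The whole addition has a reaction energy in electronic energy between the separate, relaxed molecules of the two sides at ωB97M-V/def2-TZVP//B3LYP-D3(BJ)/def2-SVP in the gas phase that comes to -75.3 kcal/mol. The refined single-point energies yield a 3.7 kcal/mol barrier in electronic energy above the separated molecules at ωB97M-V/def2-TZVP//B3LYP-D3(BJ)/def2-SVP in the gas phase. The blind forecast of 9.0 kcal/mol for the barrier in electronic energy above the separated molecules at ωB97M-V/def2-TZVP//B3LYP-D3(BJ)/def2-SVP in the gas phase lies 5.3 kcal/mol over the calculated value.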